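On the left of `CC(C)(C)[C:3](/[CH:7]=[N:4]/C)=[CH:5]/[O:6][C:1](C)=O>>CC(C)(C)/[C:3](=[CH:7]/[N:4](C)[C:1](C)=O)[CH:5]=[O:6]`, O6 carries the acetyl group through C1, which also holds a methyl group and a carbonyl oxygen. O6 sits on C5, C5 is double-bonded to C3, and C3 bears the tert-butyl group. C3 is also bonded to C7, and C7 is double-bonded to N4, which carries a methyl group. On the right, the acetyl group stands on N4 and O6 is an aldehyde oxygen on C5. So N4-C1 forms and O6-C1 breaks. C5-O6 rises to a double bond, C7-C3 rises to a double bond, C3-C5 drops to a single bond and N4-C7 drops to a single bond.

The step drawn here, read from left to right, is a 1,5-shift of an acyl group from oxygen to nitrogen.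

The forecaster reasoned that an imine nitrogen should be a modest nucleophile and that an ester carbonyl should be a weak electrophile. It reasoned that charge separation at a tetrahedral C1 would cost energy with no solvent or proton relay at hand. The forecaster concluded that the attack would be difficult. The forecaster argued that an amide should gain more than the ester loses. It expected the change from enol ester to conjugated aldehyde to be favorable too. It thought the acylated nitrogen would donate through the double bond into the aldehyde, and it concluded that the step should run downhill.

Before any energy, the convention: unless something else is named, an energy here is an electronic energy at ωB97M-V/def2-TZVP on geometries from B3LYP-D3(BJ)/def2-SVP in the gas phase, and a barrier is counted from the reactant at its lowest located minimum. The calculation finds a barrier in electronic energy above the reactant at its lowest located minimum at ωB97M-V/def2-TZVP//B3LYP-D3(BJ)/def2-SVP in the gas phase that comes to 15.1 kcal/mol. On the height of the climb, the blind forecast of 30.0 kcal/mol for the barrier in electronic energy above the reactant at its lowest located minimum at ωB97M-V/def2-TZVP//B3LYP-D3(BJ)/def2-SVP in the gas phase came out 14.9 kcal/mol too high.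

Zero-point energy is the first term to bring in, and the step then has a barrier in electronic energy with zero-point energy above the reactant at its lowest located minimum at ωB97M-V/def2-TZVP//B3LYP-D3(BJ)/def2-SVP in the gas phase that comes to 14.8 kcal/mol. Enthalpy is next, with a barrier in enthalpy above the reactant at its lowest located minimum at ωB97M-V/def2-TZVP//B3LYP-D3(BJ)/def2-SVP in the gas phase that comes to 14.0 kcal/mol. Moving on to free energy, the calculation has a barrier in free energy (harmonic, 1 atm) above the reactant at its lowest located minimum at ωB97M-V/def2-TZVP//B3LYP-D3(BJ)/def2-SVP in the gas phase that comes to 16.5 kcal/mol.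

The next treatment takes each vibration's entropy between that of a harmonic oscillator and that of a free rotor, the softer the vibration the closer to the rotor, and leaves the remaining vibrational terms harmonic. Treated that way, the step shows a barrier in free energy (low modes after Grimme, 1 atm) above the reactant at its lowest located minimum at ωB97M-V/def2-TZVP//B3LYP-D3(BJ)/def2-SVP in the gas phase that comes to 16.1 kcal/mol. The other standard state brings a barrier in free energy (harmonic, 1 M) above the reactant at its lowest located minimum at ωB97M-V/def2-TZVP//B3LYP-D3(BJ)/def2-SVP in the gas phase that comes to 16.5 kcal/mol, and beside it a barrier in free energy (low modes after Grimme, 1 M) above the reactant at its lowest located minimum at ωB97M-V/def2-TZVP//B3LYP-D3(BJ)/def2-SVP in the gas phase that comes to 16.1 kcal/mol.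

Now the level of theory. Keeping the structures of the saddle point and of the minima on both sides as B3LYP-D3(BJ)/def2-SVP gave them, the barrier in electronic energy above the reactant at its lowest located minimum in the gas phase is 14.0 kcal/mol at B3LYP-D3(BJ)/def2-SVP, 14.6 kcal/mol at B3LYP-D3(BJ)/6-31G(d), 15.8 kcal/mol at M06-2X/def2-TZVP, 14.1 kcal/mol at ωB97X-D/6-311+G(d,p) and 15.1 kcal/mol at ωB97M-V/def2-TZVP. Taking each against the geometry's own level, going from B3LYP-D3(BJ)/def2-SVP to B3LYP-D3(BJ)/6-31G(d)//B3LYP-D3(BJ)/def2-SVP, in electronic energy in the gas phase, moves the barrier, counted from the reactant at its lowest located minimum, by 0.6 kcal/mol, which counts as about the same. Next, going from B3LYP-D3(BJ)/def2-SVP to M06-2X/def2-TZVP//B3LYP-D3(BJ)/def2-SVP, in electronic energy in the gas phase, raises the barrier, counted from the reactant at its lowest located minimum, by 1.8 kcal/mol. And going from B3LYP-D3(BJ)/def2-SVP to ωB97X-D/6-311+G(d,p)//B3LYP-D3(BJ)/def2-SVP, in electronic energy in the gas phase, moves the barrier, counted from the reactant at its lowest located minimum, by 0.1 kcal/mol, which counts as about the same.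

Where does the step lead? The path ends on a -3.8 kcal/mol reaction energy in electronic energy between the minima at the two ends of the path at ωB97M-V/def2-TZVP//B3LYP-D3(BJ)/def2-SVP in the gas phase. The same path also carries a -5.8 kcal/mol reaction energy in electronic energy between the minima at the two ends of the path at B3LYP-D3(BJ)/def2-SVP in the gas phase. The third figure is a -5.0 kcal/mol reaction energy in electronic energy between the separate, relaxed molecules of the two sides at ωB97M-V/def2-TZVP//B3LYP-D3(BJ)/def2-SVP in the gas phase. The blind forecast of -12.0 kcal/mol for the reaction energy in electronic energy between the separate, relaxed molecules of the two sides at ωB97M-V/def2-TZVP//B3LYP-D3(BJ)/def2-SVP in the gas phase came out 7.0 kcal/mol too low.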